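Study notes, one hydrogen shift. The step as drawn: `COC(OC)/[C:2](=[CH:9]/[N-:3][N+:7]#[C:4]C)[CH3:8]>>COC(OC)[C:2](/[CH:9]=[N:3]\[N:7]=[CH:4]\C)=[CH2:8]`. C2 carries the dimethoxymethyl group, the methyl carbon C8 and a double bond to C9. H8 is one of the hydrogens on C8. C9 is bonded to N3, which has the formal negative charge, and N3 is bonded to N7, which has the formal positive charge and a triple bond to C4. C4 carries a methyl group of its own.

Comparing the two sides: H8-C4 forms and H8-C8 breaks. The chain joining the two carbons runs C8, C2, C9, N3, N7, C4, six atoms in all. C8-C2 rises to a double bond, C2-C9 drops to a single bond and C9-N3 rises to a double bond. N7-C4 is drawn triple on the left and double on the right. The formal charges are gone on the right.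

The step drawn here, read from left to right, is a [1,6] shift of hydrogen from a methyl group, cis to the dipole on the far carbon of the vinyl group, to the nitrile carbon of an N-vinyl nitrile imine, giving an azine. This shift is one of two rival steps of this nitrile imine, and this calculation does not show it to beat the other, ring closure to a 4H-pyrazole.

How high is the saddle point for moving H8? From which point on the energy surface is that height counted, and how far does the number move with the level?

For everything below, unless the sentence names something else, read every energy as electronic energy at ωB97M-V/def2-TZVP on geometries from B3LYP-D3(BJ)/def2-SVP in the gas phase and every barrier as measured from the reactant at its lowest located minimum. On that convention the shift has a barrier of 26.2 kcal/mol above the reactant at its lowest located minimum, in electronic energy at ωB97M-V/def2-TZVP//B3LYP-D3(BJ)/def2-SVP in the gas phase.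

Same saddle point, second starting point: the minimum where the path itself begins. Counted from there, the shift has a barrier of 21.9 kcal/mol above the minimum at the reactant end of the path, in electronic energy at ωB97M-V/def2-TZVP//B3LYP-D3(BJ)/def2-SVP in the gas phase.

Now keep the geometries and swap the level. On the geometries optimised at B3LYP-D3(BJ)/def2-SVP, the saddle point's and those of the minima on both sides, the barrier in electronic energy above the reactant at its lowest located minimum in the gas phase comes to 24.3 kcal/mol at B3LYP-D3(BJ)/def2-SVP, 26.3 kcal/mol at M06-2X/6-311+G(d,p), 26.2 kcal/mol at ωB97X-D/def2-TZVP and 26.2 kcal/mol at ωB97M-V/def2-TZVP.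

How far do the other functionals sit from the level that produced the geometries? With B3LYP-D3(BJ)/def2-SVP as the reference, M06-2X/6-311+G(d,p)//B3LYP-D3(BJ)/def2-SVP gives a barrier, counted from the reactant at its lowest located minimum, that is 2.0 kcal/mol higher, in electronic energy in the gas phase. Then, with B3LYP-D3(BJ)/def2-SVP as the reference, ωB97X-D/def2-TZVP//B3LYP-D3(BJ)/def2-SVP gives a barrier, counted from the reactant at its lowest located minimum, that is 1.9 kcal/mol higher, in electronic energy in the gas phase.

Where does the step lead? The shift has a -27.9 kcal/mol reaction energy between the minima at the two ends of the path, in electronic energy at ωB97M-V/def2-TZVP//B3LYP-D3(BJ)/def2-SVP in the gas phase. The same step shows a -22.9 kcal/mol reaction energy between the minima at the two ends of the path, in electronic energy at B3LYP-D3(BJ)/def2-SVP in the gas phase.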